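We begin with the groups that flank each moving bond, taking the drawings in turn. On the board first goes `Fc1ccc(-c2ccn[c:4]3c2cc[n+:2]([O-:8])[c:6]3-[c:5]2[c:1]([CH3:7])ccc[cH:3]2)c(F)c1`, case A. Around C5-C6 of case A, C1 bears a methyl group, C3 bears a hydrogen, C4 belongs to a fused ring and N2 bears an N-oxide oxygen. Here C5 sits in a benzene ring, while C6 sits in a fused pair of six-membered rings, and a fluorinated phenyl ring hangs from the far side of that pair. Behind structures and energies stands the neural network potential OrbMol v2. Next we sketch `COc1ccc(S(=O)(=O)n2[nH][c:16](=[O:9])[c:10](-[c:14]3[cH:11]n(C(C)=O)c4ccc[cH:12][c:13]43)[c:15]2C)cc1`, case B. Around C14-C10 of case B, C11 bears a hydrogen, C13 belongs to a fused ring, C16 bears a carbonyl oxygen and C15 bears a methyl group. C14 lies in the five-membered ring of an indole with an acetyl group on its nitrogen, and C10 lies in a second five-membered ring, whose nitrogens are bonded to each other. A methoxyphenyl sulfonyl group sits on one of those nitrogens. Last comes `C[c:23]1ccc[cH:22][c:21]1-[n:24]1[c:19](=O)n(CCN2CCN(c3ccccc3)CC2)c2ccc[cH:17][c:20]21`, case C. Next to the axis of case C, C23 bears a methyl group, C22 bears a hydrogen, C20 belongs to a fused ring and C19 bears a carbonyl oxygen. N24 belongs to a five-membered ring fused to a benzene ring, C21 belongs to a separate benzene ring, and a chain from the other ring nitrogen carries a piperazine with a phenyl group. In each the step is a biaryl-type turn through the plane. How do the barriers rank across our set?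

Let us walk each molecule over the top, starting with case A. At the transition state C1 of case A faces N2 and C3 faces C4. At the start the angle between the two ring planes of case A is about 70°, at the transition state 5°, at the end about 70°. On the edge where C1 of case A faces N2, the closest contact at the transition state is H7···O8 at 2.24 Å. Now we pencil in the same path for the indole. In the flat form of case B C13 lines up with C16, and C11 with C15. The twist of one ring against the other of case B moves from about 45° through 2° at the saddle to about 45°. At the transition state, where C13 of case B meets C16, H12···O9 is down to 2.06 Å. We finish the walk with the fused ring on nitrogen. Going through the plane brings C20 of case C past C22 and C19 past C23. The twist of one ring against the other of case C goes from about 65° at the start to 10° in the transition structure and to about 60° at the end. Where C20 of case C passes C22, H17···H22 closes to 1.80 Å at the saddle.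

The potential was fitted to ωB97M-V/def2-TZVPD. With the paths drawn, we turn to the energies. The measure is gas-phase electronic energy, from the starting form. We write down a climb of 27.5 kcal/mol to the saddle point for case A. Beside it we put a climb of 3.9 kcal/mol to the saddle point for case B and a 20.4 kcal/mol barrier for case C. One starting conformer of each molecule was followed. The end of case A lies at 0.0 kcal/mol against the start, which counts as level. End minus start of case B comes to 0.1 kcal/mol, and the two count as level. The end of case C lies at 0.5 kcal/mol against the start, which counts as level. From the lowest barrier to the highest the order is case B, case C, case A. We glance back at the fluorinated phenyl ring, the methoxyphenyl sulfonyl group and the piperazine chain. These molecules differ in more than the groups beside the axis. Each path on our board uses the edge pairing we wrote beside it. Each molecule has one computed transition state here, and more may exist.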